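Let us put on the board what the forecaster has in front of it, and what it lacks. It has the drawn structures, the bonds that change, and the question. It has no geometry of the saddle point and no energy. The starting material is `[CH3:7][C@H:5]1C[NH:9][C:4]1=O`, a four-membered ring that holds an amide, with a methyl group and a hydrogen on the ring carbon C5. The products are `C` and `O=C=C1CN1`. With labels the whole step is `O=[C:4]1[NH:9]C[C@@H:5]1[CH3:7]>>[CH4:7].O=[C:4]=[C:5]1C[NH:9]1`.

We read the changes off the drawing. C7-C5 breaks and C5-H5 breaks, while C7-H5 forms, so the methyl carbon leaves with the hydrogen as methane. In the ring, N9-C4 breaks and C5-N9 forms, so four ring atoms become three. C4 is left outside the new ring, doubly bonded to C5 and to oxygen.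

Now the forecaster's reasoning. The forecaster reasoned that every part of this step would be costly. It thought that the carbon-carbon bond would have to break with little in return, since the hydrogen would have to cross to a saturated carbon through a tight arrangement of few centres. The forecaster argued that a strong amide bond would be traded for a three-membered ring bearing a cumulated unit, and that the products should therefore lie high above the reactant. It reasoned that the barrier would have to cover that rise and the cost of the hydrogen transfer besides. The forecaster held that no group in the molecule would help. From all this it expected a very high barrier and a late transition state that would look like the products. It expected C7-C5 to be long there, and it expected C7-H5 to be already short, with methane close to complete.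

Then we turn to the calculation, geometry before energy. At the saddle point it gives 1.19 Å for C7-H5 and 1.96 Å for C5-N9 and 1.42 Å for C5-H5 and 1.46 Å for N9-C4 and 2.35 Å for C7-C5 at the transition state. For reference, the ring starts with a C7-C5 distance of 1.52 Å at the reactant end of the path and a C5-H5 distance of 1.10 Å, and the methane ends with a C7-H5 distance of 1.10 Å at the product end of the path. The vibrational analysis gives a single imaginary frequency of 354i cm-1.

How far has each bond come? A word on the measure: the charges are IAO charges and the bond orders are of Wiberg's kind, in the IAO basis, at B3LYP-D3(BJ)/def2-SVP. On the methane side the calculation finds that C7-C5 has made 71% of its change in bond order at the transition state, that C5-H5 has made 66% of its change in bond order, and that C7-H5 has made 65% of its change in bond order. On the ring side it finds that C5-N9 has made 24% of its change in bond order and that N9-C4 has made 21% of its change in bond order. Between the two groups, along the path C7-C5 changes before N9-C4, and along the path C5-N9 lags behind C7-H5. Over all five, on average the several forming and breaking bonds stand at 49% of their change in bond order at the transition state, and the path has a single stage.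

Now we need the height, and a convention for it: barriers are counted from the minimum at the reactant end of the path; unless something else is named they are given in electronic energy, in the gas phase, at M06-2X/def2-TZVP//B3LYP-D3(BJ)/def2-SVP. The calculation gives a barrier of 100.8 kcal/mol in electronic energy above the minimum at the reactant end of the path at M06-2X/def2-TZVP//B3LYP-D3(BJ)/def2-SVP in the gas phase. For the step as a whole it gives a reaction energy of 61.8 kcal/mol in electronic energy between the minima at the two ends of the path at M06-2X/def2-TZVP//B3LYP-D3(BJ)/def2-SVP in the gas phase.

We go through the guesses one by one. On the height: the blind forecast of 98.0 kcal/mol for the barrier in electronic energy above the minimum at the reactant end of the path at M06-2X/def2-TZVP//B3LYP-D3(BJ)/def2-SVP in the gas phase came out 2.8 kcal/mol too low. On where the saddle point lies along the way: the blind forecast that the transition state would be late does not hold: the transition state is central. On the new bond of the methane: the blind forecast of 1.32 Å for C7-H5 at the transition state came out 0.13 Å too long, which counts as a hit. On the departing methyl group: the forecast of 2.10 Å for C7-C5 came out 0.25 Å too short.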